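Start with what sits on the reacting atoms in `CC(C)(C)[C:3]#[N+:8][CH2-:1].Cl[C:5]#[CH:6]>>CC(C)(C)[C:3]1=[N:8][CH2:1][CH:6]=[C:5]1Cl`. On the left, C3 carries a tert-butyl group and is bonded to N8, which bears the formal positive charge. N8 is bonded in turn to C1, a methylene end with the formal negative charge. And the partner? C5 carries the chlorine and C6 carries a hydrogen, with a triple bond between them. The step drawn here, read from left to right, is a 1,3-dipolar cycloaddition of a nitrile ylide to an alkyne. Which bonds must form? Two: C3-C5 and C1-C6. The product, `CC(C)(C)[C:3]1=[N:8][CH2:1][CH:6]=[C:5]1Cl`, has a five-membered ring, with C5-C6 and C3-N8, both triple on the left, drawn as double bonds. In that ring the tert-butyl group on C3 and the chlorine on C5 stand on neighbouring atoms.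

The saddle point and the minima on both sides were optimised at B3LYP-D3(BJ)/def2-SVP. Each other level you meet here is a single point on those geometries. Two questions are open. How high is the barrier at each level? And how far does the number differ from one level to the next?

Energies are given in electronic energy at B3LYP-D3(BJ)/def2-SVP in the gas phase and a barrier is counted from the separated molecules, unless something else is named. Begin with the level of the geometries, where the calculation finds a barrier that comes to 2.8 kcal/mol in electronic energy above the separated molecules at B3LYP-D3(BJ)/def2-SVP in the gas phase. The whole step comes out with a reaction energy that comes to -100.4 kcal/mol in electronic energy between the separate, relaxed molecules of the two sides at B3LYP-D3(BJ)/def2-SVP in the gas phase.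

Now hold on to the same functional and take the two other basis sets, one after the other. The opening single point has a barrier that comes to 2.0 kcal/mol in electronic energy above the separated molecules at B3LYP-D3(BJ)/6-31G(d)//B3LYP-D3(BJ)/def2-SVP in the gas phase. Beside that barrier stands a reaction energy that comes to -104.6 kcal/mol in electronic energy between the separate, relaxed molecules of the two sides at B3LYP-D3(BJ)/6-31G(d)//B3LYP-D3(BJ)/def2-SVP in the gas phase. Going from B3LYP-D3(BJ)/def2-SVP to B3LYP-D3(BJ)/6-31G(d)//B3LYP-D3(BJ)/def2-SVP, in electronic energy in the gas phase, moves the barrier, counted from the separated molecules, by 0.8 kcal/mol: the two values count as about the same.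

And the other basis set? Here you read a barrier that comes to 5.0 kcal/mol in electronic energy above the separated molecules at B3LYP-D3(BJ)/def2-TZVP//B3LYP-D3(BJ)/def2-SVP in the gas phase. With it comes a reaction energy that comes to -94.1 kcal/mol in electronic energy between the separate, relaxed molecules of the two sides at B3LYP-D3(BJ)/def2-TZVP//B3LYP-D3(BJ)/def2-SVP in the gas phase. Going from B3LYP-D3(BJ)/def2-SVP to B3LYP-D3(BJ)/def2-TZVP//B3LYP-D3(BJ)/def2-SVP, in electronic energy in the gas phase, raises the barrier, counted from the separated molecules, by 2.2 kcal/mol.

What do the two remaining levels give? The one that keeps the basis set of the geometries and changes the functional has a barrier that comes to 2.2 kcal/mol in electronic energy above the separated molecules at PBE0-D3(BJ)/def2-SVP//B3LYP-D3(BJ)/def2-SVP in the gas phase. Its step comes out with a reaction energy that comes to -110.8 kcal/mol in electronic energy between the separate, relaxed molecules of the two sides at PBE0-D3(BJ)/def2-SVP//B3LYP-D3(BJ)/def2-SVP in the gas phase. Going from B3LYP-D3(BJ)/def2-SVP to PBE0-D3(BJ)/def2-SVP//B3LYP-D3(BJ)/def2-SVP, in electronic energy in the gas phase, moves the barrier, counted from the separated molecules, by 0.6 kcal/mol: the two values count as about the same.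

The last level changes both functional and basis set, and there you find a barrier that comes to 5.2 kcal/mol in electronic energy above the separated molecules at M06-2X/6-311+G(d,p)//B3LYP-D3(BJ)/def2-SVP in the gas phase. Its step comes out with a reaction energy that comes to -101.1 kcal/mol in electronic energy between the separate, relaxed molecules of the two sides at M06-2X/6-311+G(d,p)//B3LYP-D3(BJ)/def2-SVP in the gas phase. Going from B3LYP-D3(BJ)/def2-SVP to M06-2X/6-311+G(d,p)//B3LYP-D3(BJ)/def2-SVP, in electronic energy in the gas phase, raises the barrier, counted from the separated molecules, by 2.4 kcal/mol.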